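`N#[C:2][c:6]1occ[n:3]1`

A: At the saddle point the reacting atoms C2, N3 and C6 form a ring of three atoms. The step is `N#[C:2][c:6]1occ[n:3]1>>N#[C:2][n:3]1cc[o+][c-:6]1`. The reactant `N#[C:2][c:6]1[n:3]cco1` is a ring of five atoms, and its cyano group hangs on C6, the carbon that stands between the oxygen and N3.

B: And in `N#[C:2][n:3]1[c-:6][o+]cc1` the cyano carbon C2 sits on the nitrogen?

A: Yes. N3-C2 forms and C6-C2 breaks, in the same step. The cyano group walks from a ring carbon to the ring atom next to it. C6 is left with two ring neighbours and nothing else, drawn with a negative formal charge, and the oxygen beside it is drawn with a positive one.

B: So a neutral heterocycle turns into a structure with separated formal charges. Where were the geometries found?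

A: The saddle point and the minima on both sides of it were optimised at B3LYP-D3(BJ)/def2-SVP in the gas phase. Every further level is a single point on those structures.

B: Then two things are open. How high does C2 have to climb on its way from C6 to N3? And how far does that number depend on the level at which one asks?

A: A convention before any energy: unless something else is named, an energy here is an electronic energy at B3LYP-D3(BJ)/def2-SVP in the gas phase, and a barrier is counted from the minimum at the reactant end of the path.

B: Begin with the shifts, please, and take the level closest in name to the geometry's own.

A: That level keeps the basis set and leaves out the dispersion term; in electronic energy in the gas phase, the change from B3LYP-D3(BJ)/def2-SVP to B3LYP/def2-SVP//B3LYP-D3(BJ)/def2-SVP moves the barrier, counted from the minimum at the reactant end of the path, by 0.6 kcal/mol, which counts as about the same.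

B: Next a level with another name and another basis set.

A: There, in electronic energy in the gas phase, the change from B3LYP-D3(BJ)/def2-SVP to M06-2X/def2-TZVP//B3LYP-D3(BJ)/def2-SVP lowers the barrier, counted from the minimum at the reactant end of the path, by 1.8 kcal/mol.

B: Now the barriers themselves, in that order. What is the height at the geometry's own level?

A: For the migration of the cyano group the calculation finds an 86.2 kcal/mol barrier in electronic energy above the minimum at the reactant end of the path at B3LYP-D3(BJ)/def2-SVP in the gas phase.

B: And the single points?

A: Leaving out the dispersion term yields an 86.8 kcal/mol barrier in electronic energy above the minimum at the reactant end of the path at B3LYP/def2-SVP//B3LYP-D3(BJ)/def2-SVP in the gas phase. The next single point comes out as an 84.4 kcal/mol barrier in electronic energy above the minimum at the reactant end of the path at M06-2X/def2-TZVP//B3LYP-D3(BJ)/def2-SVP in the gas phase.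

B: One level remains.

A: The last single point on these structures has an 85.2 kcal/mol barrier in electronic energy above the minimum at the reactant end of the path at ωB97M-V/def2-TZVP//B3LYP-D3(BJ)/def2-SVP in the gas phase.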